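`F[B-:2](F)([CH2:8][CH:9]=[CH2:1])[N+:3](C1CCCC1)=[CH2:6]>>F[B:2](F)[N:3](C1CCCC1)[CH2:6][CH2:1][CH:9]=[CH2:8]`

`COC(=O)C[N+:3]([B-:2](F)(F)[CH2:8][CH:9]=[CH2:1])=[CH2:6]>>COC(=O)C[N:3]([B:2](F)F)[CH2:6][CH2:1][CH:9]=[CH2:8]`

As drawn, from left to right, either reaction is a transfer of the allyl group from boron to the imine carbon within the adduct of an allylborane with an imine, over a ring of six, giving an aminoborane.

In both reactions the core is the same: a boron, B2, carrying two fluorines and an allyl chain, bonded to the nitrogen N3 of an imine whose other end is the methylene carbon C6. The allyl chain runs from C8, on boron, through C9 to the terminal carbon C1, with its double bond between C9 and C1. As drawn, B2 has a formal minus charge and N3 a formal plus. In this step C1-C6 forms and C8-B2 breaks. C1-C9 drops to a single bond, C9-C8 rises to a double bond, and N3-C6 drops to a single bond. B2-N3 is drawn on both sides. Going round, B2, N3, C6, C1, C9 and C8 make up the ring of six.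

The one change is the group on N3, which sits directly on an atom of that ring. The cyclopentyl member has a saturated five-membered carbon ring there, joined through one ring carbon. The (methoxycarbonyl)methyl member has a methylene carbon there, and that carbon carries a methyl ester. Each product is a neutral aminoborane: N3 holds B2 with its two fluorines, its own group, and a four-carbon chain running from C6 through C1 and C9 to C8, with a terminal double bond.

The barriers are given in electronic energy, in the gas phase; a barrier means, for both members, the height above the reactant at its lowest located minimum; each structure is the one optimised at B3LYP-D3(BJ)/def2-SVP, whatever the level of its energy; no lower barrier is named where the two lie within 1.0 kcal/mol.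

For the cyclopentyl member the barrier at B3LYP/def2-SVP is 8.5 kcal/mol, for the (methoxycarbonyl)methyl member it is 5.8 kcal/mol, a gap of 2.7 kcal/mol with the (methoxycarbonyl)methyl member as the lower.

At B3LYP-D3(BJ)/def2-SVP the calculation gives 6.8 kcal/mol for the cyclopentyl member and 4.4 kcal/mol for the (methoxycarbonyl)methyl member; the (methoxycarbonyl)methyl member's is the lower by 2.4 kcal/mol.

The cyclopentyl member's barrier moves by -1.7 kcal/mol from B3LYP/def2-SVP to B3LYP-D3(BJ)/def2-SVP, the (methoxycarbonyl)methyl member's by -1.4 kcal/mol; the gap between the two, counted as the (methoxycarbonyl)methyl member's barrier less the cyclopentyl member's, changes from -2.7 kcal/mol to -2.4 kcal/mol, by 0.3 kcal/mol.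

For the 213 pairs counted in this class, which 158 reactions make up, the median size of a barrier's move is 1.5 kcal/mol, that of a gap's move 0.4 kcal/mol; 1.4 kcal/mol or less is the move of eight gaps in ten; the order that is called at B3LYP/def2-SVP, in 131 pairs, stands at B3LYP-D3(BJ)/def2-SVP in 116, is turned round in none and is too close to call in 15; this pair is one of those counted.

Should a further pair of this class come up, the gap at B3LYP-D3(BJ)/def2-SVP is usually found within 1.4 kcal/mol of the gap at B3LYP/def2-SVP; a single barrier is another matter: its median move, 1.5 kcal/mol, is at least twice the gap's, 0.4 kcal/mol; how true either level is lies outside these numbers.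

For this pair the gap's move is 0.3 kcal/mol: within the 1.4 kcal/mol that covers eight cases of ten; the order of the two holds, with the (methoxycarbonyl)methyl member the lower at B3LYP/def2-SVP as at B3LYP-D3(BJ)/def2-SVP.

How often such an estimate holds was counted on some computed cases of the class; for further cases it may hold less often.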